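`C/[N:3]=[CH:8]/[CH:7]=[C:5](/[N+](=O)[O-])[CH3:1]`

What does exchanging the nitro group on C5 for a chloro group do to the barrier of the hydrogen shift from C1 to N3?

The nitro member runs as `C/[N:3]=[CH:8]/[CH:7]=[C:5](/[N+](=O)[O-])[CH3:1]>>C[NH:3]/[CH:8]=[CH:7]\[C:5]([N+](=O)[O-])=[CH2:1]`, and the chloro member runs as `C/[N:3]=[CH:8]/[CH:7]=[C:5](/Cl)[CH3:1]>>C[NH:3]/[CH:8]=[CH:7]\[C:5](Cl)=[CH2:1]`. In both, C5 carries the methyl carbon C1, the varied group and C7, while N3 carries a methyl group and is double-bonded to C8. H1 starts on C1 and ends on N3: H1-C1 breaks and H1-N3 forms. In the drawing, C1-C5 rises to a double bond, C5-C7 drops to a single bond, C7-C8 rises to a double bond and C8-N3 drops to a single bond. The varied group stands on C5, next to C1, the atom that loses H1.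

The forecaster reasoned that H1 would move to the nitrogen with protic character. It reasoned that partial negative charge would then gather on C1 and C5, mistakenly in the case of C5, since resonance shares such a charge among C1, C7 and N3. The forecaster argued, again mistakenly, that a nitro group on C5 would spread this charge onto its oxygens, though a group there is cross-conjugated and cannot take up the charge by resonance. A chloro group should withdraw by induction and push back through its lone pairs, which would partly cancel the benefit. The forecaster concluded that the nitro member would have the lower barrier, and it guessed a size for the gap.

Unless something else is named, an energy here is an electronic energy at ωB97M-V/def2-TZVP on geometries from B3LYP-D3(BJ)/def2-SVP in the gas phase and a barrier is counted from the reactant at its lowest located minimum. As to the order of the two members, the blind forecast that the nitro member would have the lower barrier does not hold: the barrier in electronic energy above the reactant at its lowest located minimum at ωB97M-V/def2-TZVP//B3LYP-D3(BJ)/def2-SVP in the gas phase for the nitro member, 31.0 kcal/mol, is higher than that for the chloro member, 28.5 kcal/mol. The blind forecast of 5.0 kcal/mol for the gap by which the nitro member would lie below the other, both barriers taken in electronic energy above the reactant at its lowest located minimum at ωB97M-V/def2-TZVP//B3LYP-D3(BJ)/def2-SVP in the gas phase, came out 7.5 kcal/mol too large. Going from the nitro group to the chloro group on C5, the barrier in electronic energy above the reactant at its lowest located minimum at ωB97M-V/def2-TZVP//B3LYP-D3(BJ)/def2-SVP in the gas phase of the chloro member lies 2.5 kcal/mol below that of the nitro member.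

Now to the transition states. Charges are IAO charges and bond orders are Wiberg bond orders in the IAO basis, at B3LYP-D3(BJ)/def2-SVP. The bonds to ask about are the two that H1 has to C1 and N3. On these two bonds, H1-C1 and H1-N3 are about equally far along at the transition state of the nitro member. Across the pair, the two members are about the same in the share of its change in bond order that H1-N3 has made, the share of its change in bond order that H1-C1 has made, the charge on H1, the charge on C1 and the charge on N3, all at the transition state. On the position along the path, the transition state is central in both members.

The step ends at `C=C(/C=C\NC)[N+](=O)[O-]` for the nitro member and at `C=C(Cl)/C=C\NC` for the chloro member. For these two ends, the reaction energy in electronic energy between the reactant and the product, each at its lowest located minimum at ωB97M-V/def2-TZVP//B3LYP-D3(BJ)/def2-SVP in the gas phase for the nitro member, 6.3 kcal/mol, is higher than that for the chloro member, 3.9 kcal/mol. Beside the barriers already given, the barrier in electronic energy above the reactant at its lowest located minimum at B3LYP-D3(BJ)/def2-SVP in the gas phase for the chloro member, 25.1 kcal/mol, is lower than that for the nitro member, 26.5 kcal/mol.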